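`FC(F)(F)[C:5]#[N+:2][O-:9].COC(=O)[C:8](F)=[CH2:4]`

Start with the bonds, as you always do. C5-C4 forms and O9-C8 forms; those are the two new bonds. Where do they come from? Look at the two molecules. One is `FC(F)(F)[C:5]#[N+:2][O-:9]`, a chain of three atoms in which C5 carries the trifluoromethyl group, N2 bears the positive formal charge and O9 the negative one. The other is `COC(=O)[C:8](F)=[CH2:4]`, where C8 carries both a fluorine and the methyl ester group and C4 is the methylene end. The ends of the chain, C5 and O9, meet the two alkene carbons, and you arrive at `COC(=O)[C@:8]1(F)[O:9][N:2]=[C:5](C(F)(F)F)[CH2:4]1`. In that product the triple bond C5-N2 drops to a double bond and the double bond C4-C8 drops to a single bond. At the saddle point the reacting atoms form a ring of five atoms, and the ester carbonyl group there is s-cis to the C4-C8 double bond.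

Now to the energies, and you need a convention for them: the level is B3LYP-D3(BJ)/def2-SVP in the gas phase and the energies are given in electronic energy, unless something else is named; a barrier is counted from the separated molecules. All the structures, the saddle point and the minima on both sides, were optimised at that level, and every other level you meet below is a single point on them.

How high is the climb from the two separate molecules? At the geometry's own level you get a barrier of 4.9 kcal/mol in electronic energy above the separated molecules at B3LYP-D3(BJ)/def2-SVP in the gas phase. And what lies on the far side? There the calculation finds a -51.6 kcal/mol reaction energy in electronic energy between the separate, relaxed molecules of the two sides at B3LYP-D3(BJ)/def2-SVP in the gas phase.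

What does the same saddle point cost at the other levels? Take them by name. Begin with the two that are built on the same functional name: going from B3LYP-D3(BJ)/def2-SVP to B3LYP-D3(BJ)/6-31G(d)//B3LYP-D3(BJ)/def2-SVP, in electronic energy in the gas phase, lowers the barrier, counted from the separated molecules, by 1.2 kcal/mol. Next, going from B3LYP-D3(BJ)/def2-SVP to B3LYP/6-31G(d)//B3LYP-D3(BJ)/def2-SVP, in electronic energy in the gas phase, raises the barrier, counted from the separated molecules, by 4.7 kcal/mol. Then comes a level of another family: going from B3LYP-D3(BJ)/def2-SVP to M06-2X/6-311+G(d,p)//B3LYP-D3(BJ)/def2-SVP, in electronic energy in the gas phase, raises the barrier, counted from the separated molecules, by 5.3 kcal/mol. Two levels share the remaining basis set. For one of them, going from B3LYP-D3(BJ)/def2-SVP to ωB97X-D/def2-TZVP//B3LYP-D3(BJ)/def2-SVP, in electronic energy in the gas phase, raises the barrier, counted from the separated molecules, by 6.9 kcal/mol. For its neighbour, going from B3LYP-D3(BJ)/def2-SVP to ωB97M-V/def2-TZVP//B3LYP-D3(BJ)/def2-SVP, in electronic energy in the gas phase, raises the barrier, counted from the separated molecules, by 5.4 kcal/mol.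

Do you want the barriers themselves side by side? Write them in your notes as one line: the barrier in electronic energy above the separated molecules in the gas phase, always with the saddle point and the minima on both sides as optimised at B3LYP-D3(BJ)/def2-SVP, comes to 4.9 kcal/mol at B3LYP-D3(BJ)/def2-SVP, 9.7 kcal/mol at B3LYP/6-31G(d), 3.7 kcal/mol at B3LYP-D3(BJ)/6-31G(d), 10.2 kcal/mol at M06-2X/6-311+G(d,p), 10.3 kcal/mol at ωB97M-V/def2-TZVP and 11.8 kcal/mol at ωB97X-D/def2-TZVP. Outside that comparison, ωB97M-V/def2-TZVP, which benchmarks usually find more accurate, gives this step a reaction energy of -60.1 kcal/mol on the same geometries.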